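In `[O-:5][N+:7]#[C:6]C(F)(F)F` a trifluoromethyl group stands on C6; C6 is triply bonded to N7, and N7 bears O5, with a formal positive charge on N7 and a formal negative charge on O5. In `[N:9]#[C:4]C1OCCO1` the cyano carbon C4, triply bonded to N9, is attached to a carbon of a five-membered dioxolane ring; that ring carbon lies between the two ring oxygens and carries one hydrogen. The step as drawn is `FC(F)(F)[C:6]#[N+:7][O-:5].C1COC([C:4]#[N:9])O1>>FC(F)(F)[c:6]1[n:7][o:5][c:4](C2OCCO2)[n:9]1`. The step drawn here, read from left to right, is a 1,3-dipolar cycloaddition of a nitrile oxide to a cyano group. The product `FC(F)(F)[c:6]1[n:7][o:5][c:4](C2OCCO2)[n:9]1` holds a new five-membered oxadiazole ring made of C6, N7, O5, C4 and N9, in which O5 is bonded to both N7 and C4. Two bonds are new on the product side: C6-N9 forms between the nitrile oxide carbon and the cyano nitrogen, and O5-C4 forms between the nitrile oxide oxygen and the cyano carbon. No bond between labelled atoms is gone. C6-N7 and N9-C4, each triple in the reactants, each stand as a double bond in the ring as written with localised bonds. The formal charges on N7 and O5 are absent from the product.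

A reaction energy is the difference between the separate, relaxed molecules of the two sides; electronic energies in the gas phase are used throughout; one set of geometries, optimised at B3LYP-D3(BJ)/def2-SVP, serves both levels. This step's reaction energy reads -62.3 kcal/mol at M06-2X/def2-TZVP and -65.2 kcal/mol at ωB97M-V/def2-TZVP; that is a shift of -2.9 kcal/mol. For this class (67 counted steps), the same change of level shifts the reaction energy by -3.9 kcal/mol in the median, by -4.5 kcal/mol to -2.7 kcal/mol in eight of ten; this step, not one of those counted, lies inside that span. Given a further step of the class, its reaction energy at M06-2X/def2-TZVP less 3.9 kcal/mol stands for the one at ωB97M-V/def2-TZVP, allowing 1.2 kcal/mol, as far as that span reaches from the median; the margin tells how well the one level can stand in for the other in this class, not how accurate either is. For this step the rule yields -62.3 kcal/mol less 3.9 kcal/mol, that is -66.2 kcal/mol; at ωB97M-V/def2-TZVP the calculation gives -65.2 kcal/mol; the two values lie 1.0 kcal/mol apart, inside the margin; if the 3.9 kcal/mol is left out, the gap comes to 2.9 kcal/mol.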